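How high is the barrier of this step, and how far along the path does gold let go of the carbon it gives up? The case is drawn here: `[Au+:3]<-1(<-[C:4]2N(C(=C(C)N2C)C)C)<-[C:5](#[C:2]1c1c(ccc(c1)S(=O)(=O)Nc1cc2[nH]ccc2cc1)[NH2:1])C>>[Au:3](<-[C:4]1N(C)C(C)=C(C)N1C)[C:2]1c2cc(S(=O)(Nc3ccc4cc[nH]c4c3)=O)ccc2[NH2+:1][C:5]=1C`. A neural network potential named OrbMol v2 produced both energies and geometries. Arrows mark ligand atoms that lend electrons to the metal, and neighbouring carbons with arrows are held side-on as one unit.

Read that way, the drawing has gold, labelled Au3, as its metal. At the start Au3 holds a tetramethyl imidazolylidene carbene. Its other partner is the alkyne of C2 and C5. C5 carries a methyl group, and C2 carries a benzene ring. On that ring the adjacent carbon bears the amino group of N1, and the carbon para to the amino group bears a sulfonyl group, whose nitrogen holds a hydrogen and an indole attached through its benzene ring. The step is the closure of a five-membered ring by a neighbouring heteroatom on a gold-bound alkyne. As the drawing has it, C5-N1 forms while Au3-C5 breaks. The new ring contains N1, C5, C2 and the benzene carbons that bore the amino group and the alkyne. In the final drawing N1 bears the formal charge, and gold keeps the carbene and C2.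

The drawing leaves several matters open. How far apart do C5 and N1 stand along the path? How far does Au3 travel from C5? Does the bond between the alkyne carbons stretch, and how wide does the angle at C2 open? Does the carbene keep its distance from gold?

C5-N1 runs from 2.30 Å at the saddle to 1.52 Å at the end. Au3-C5 passes from 2.27 Å at the start to 2.80 Å at the transition state and to 3.07 Å at the end. At the transition state C2-C5 is 1.26 Å; it is 1.23 Å at the start and 1.33 Å at the end. Au3-C2 is 2.09 Å at the saddle point, against 2.23 Å at the start and 2.05 Å at the end. At the start the angle Au3-C2-C5 is 76°, at the transition state 111°, at the end 129°. At the saddle point the angle C4-Au3-C2 is 172°, at the end 178°. Au3-C4 is 2.04 Å at the start, 2.04 Å at the transition state and 2.05 Å at the end.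

The energies remain. How high does the saddle point stand, and does the end lie below the start once vibration enters the balance? OrbMol v2 aims to copy ωB97M-V/def2-TZVPD, and a small network taught at that level on similar steps corrected the electronic energies. The system is a cation with one charge, treated without a counterion. Gas-phase electronic energy is meant, counted from the first minimum, where nothing else is named. The step takes a climb of 17.6 kcal/mol in electronic energy to the saddle point. A single initial conformer stands behind the barrier. Beside it stands 18.6 kcal/mol as the free energy of activation at 298 K and one atmosphere (Grimme's treatment of low modes). The correction enters the electronic energy only, and the thermal terms are the potential's own. The profile also carries 19.9 kcal/mol in electronic energy for the reverse step. Counted from the start, the final form is 2.3 kcal/mol lower in electronic energy. Zero-point energy is left out of the electronic energies. The free energy of the step at 298 K comes to 2.6 kcal/mol.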